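Look at what sits around the reacting atoms in `CC(C)(C)[N+:6](=[CH2:2])[O-:5].CO[CH:1]=[CH2:4]>>CO[C@@H:1]1[CH2:2][N:6](C(C)(C)C)[O:5][CH2:4]1`. In the left-hand molecule, N6 carries a tert-butyl group and a formal positive charge. Its two neighbours are the reacting atoms: C2 is a methylene end, and O5 carries a formal negative charge. In the second molecule, C1 carries a methoxy group through oxygen, and C4 is a methylene end.

Now compare the two sides as a synthetic chemist does. Two bonds form, C2-C1 and O5-C4. C2-N6 drops to a single bond, and C1-C4 drops to a single bond. The product is a saturated five-membered ring holding both nitrogen and oxygen, with the tert-butyl group still on N6 and the methoxy group still on C1. As drawn, from left to right, this step is a 1,3-dipolar cycloaddition of a nitrone to an alkene.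

The saddle point and the minima on both sides were optimised at B3LYP-D3(BJ)/def2-SVP, and every other level here is a single point on those geometries. The saddle point is endo, and its reacting atoms form a ring of five atoms. Anyone planning to make this ring has two plain questions. How high is the barrier? And how far does that figure differ from one level to the next?

Unless something else is named, barriers are counted from the separated molecules and given in electronic energy, in the gas phase, at B3LYP-D3(BJ)/def2-SVP. Starting with the level that supplied the geometries, the step has a 13.2 kcal/mol barrier at B3LYP-D3(BJ)/def2-SVP in the gas phase, in electronic energy, above the separated molecules. The first single point gives a 19.1 kcal/mol barrier at ωB97M-V/def2-TZVP//B3LYP-D3(BJ)/def2-SVP in the gas phase, in electronic energy, above the separated molecules. The second single point gives a 20.4 kcal/mol barrier at ωB97X-D/def2-TZVP//B3LYP-D3(BJ)/def2-SVP in the gas phase, in electronic energy, above the separated molecules.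

Now the energy gap between the two sides of the reaction. Starting again with the optimisation level, the step has a reaction energy of -23.4 kcal/mol at B3LYP-D3(BJ)/def2-SVP in the gas phase, in electronic energy, between the separate, relaxed molecules of the two sides. The first single point gives a reaction energy of -26.5 kcal/mol at ωB97M-V/def2-TZVP//B3LYP-D3(BJ)/def2-SVP in the gas phase, in electronic energy, between the separate, relaxed molecules of the two sides. The second single point gives a reaction energy of -23.7 kcal/mol at ωB97X-D/def2-TZVP//B3LYP-D3(BJ)/def2-SVP in the gas phase, in electronic energy, between the separate, relaxed molecules of the two sides.

Back to the barrier, set against the level of the geometries. From B3LYP-D3(BJ)/def2-SVP to ωB97M-V/def2-TZVP//B3LYP-D3(BJ)/def2-SVP the barrier, counted from the separated molecules, rises by 5.9 kcal/mol; both barriers are in electronic energy in the gas phase. For the second single point, from B3LYP-D3(BJ)/def2-SVP to ωB97X-D/def2-TZVP//B3LYP-D3(BJ)/def2-SVP the barrier, counted from the separated molecules, rises by 7.2 kcal/mol; both barriers are in electronic energy in the gas phase.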